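`C[N:6]([CH2:7][CH:4]=[CH2:5])[C:3](CC#N)=[CH2:1]`

Two bonds carry this step: C1-C5 forms and N6-C7 breaks. Both are read off the labelled reaction `C[N:6]([CH2:7][CH:4]=[CH2:5])[C:3](CC#N)=[CH2:1]>>C/[N:6]=[C:3](/CC#N)[CH2:1][CH2:5][CH:4]=[CH2:7]`.

What happens to the atoms between these two bonds? In the reactant `C[N:6]([CH2:7][CH:4]=[CH2:5])[C:3](CC#N)=[CH2:1]`, C1-C3 is drawn double and drops to a single bond, while C3-N6 rises to a double bond. On the allyl side C4-C5 drops to a single bond and C7-C4 rises to a double bond. The product is `C/[N:6]=[C:3](/CC#N)[CH2:1][CH2:5][CH:4]=[CH2:7]`, in which N6 holds its methyl group and a double bond to C3. The cyanomethyl group stays on C3 throughout.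

What shape do the reacting atoms take at the saddle point? C1, C3, N6, C7, C4 and C5 form a ring of six atoms there, and the optimised structure has it as a chair. The geometry of this saddle point, like the geometries of the minima on both sides, was found at B3LYP-D3(BJ)/def2-SVP in the gas phase. The other levels are single points on these geometries.

How high is the barrier, and by how much does the number differ when another level is applied? A convention comes before any energy: barriers are counted from the reactant at its lowest located minimum; unless something else is named they are given in electronic energy, in the gas phase, at B3LYP-D3(BJ)/def2-SVP.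

For the climb to the chair, on the geometries optimised at B3LYP-D3(BJ)/def2-SVP, the saddle point's and those of the minima on both sides, the barrier in electronic energy above the reactant at its lowest located minimum in the gas phase comes to 34.1 kcal/mol at B3LYP-D3(BJ)/def2-SVP, 36.4 kcal/mol at M06-2X/6-311+G(d,p) and 37.8 kcal/mol at ωB97M-V/def2-TZVP.

What does the step release at each of the three levels? The geometry's own level yields a reaction energy of -6.8 kcal/mol in electronic energy between the separate, relaxed molecules of the two sides at B3LYP-D3(BJ)/def2-SVP in the gas phase. Next stands a reaction energy of -7.4 kcal/mol in electronic energy between the separate, relaxed molecules of the two sides at M06-2X/6-311+G(d,p)//B3LYP-D3(BJ)/def2-SVP in the gas phase. The third level comes to a reaction energy of -8.2 kcal/mol in electronic energy between the separate, relaxed molecules of the two sides at ωB97M-V/def2-TZVP//B3LYP-D3(BJ)/def2-SVP in the gas phase.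

Now the shifts of the barrier against the geometry's own level, in the same order. Set against B3LYP-D3(BJ)/def2-SVP, M06-2X/6-311+G(d,p)//B3LYP-D3(BJ)/def2-SVP raises the barrier, counted from the reactant at its lowest located minimum, by 2.3 kcal/mol, both in electronic energy in the gas phase. Set against B3LYP-D3(BJ)/def2-SVP, ωB97M-V/def2-TZVP//B3LYP-D3(BJ)/def2-SVP raises the barrier, counted from the reactant at its lowest located minimum, by 3.7 kcal/mol, both in electronic energy in the gas phase.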